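Let us put the two molecules on the board and read them as drawn. The azide is `Fc1c(F)c(F)c([N:3]=[N+:2]=[N-:1])c(F)c1F`. N3 is the nitrogen bonded to the pentafluorophenyl ring, N2 sits in the middle with the formal positive charge, and N1 is the terminal nitrogen with the formal negative charge. The alkene is `NC(=O)[CH:8]=[CH2:9]`. C8 bears the primary amide group, and C9 is the unsubstituted methylene end.

The product is `NC(=O)[C@@H:8]1[N:1]=[N:2][N:3](c2c(F)c(F)c(F)c(F)c2F)[CH2:9]1`. Reading it against the starting materials, we see which bonds are new. N3-C9 forms, so the nitrogen that carries the fluorinated ring joins the methylene end. N1-C8 forms, so the terminal nitrogen joins the carbon next to the amide group. C9-C8 drops to a single bond, and so does N2-N3. In the product a five-membered ring is drawn, holding three nitrogens and two carbons, with the amide group on C8 as a ring substituent.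

At the saddle point the reacting atoms form a ring of five atoms, and the amide carbonyl group is s-cis to the reacting C9-C8 double bond. The saddle point and the minima on both sides are optimised at B3LYP-D3(BJ)/def2-SVP; every other level we write down is a single point on those geometries.

Now we need an energy, and first the convention: unless something else is named, an energy here is an electronic energy at B3LYP-D3(BJ)/def2-SVP in the gas phase, and a barrier is counted from the separated molecules. How high is the barrier at the geometry's own level? We write a barrier in electronic energy above the separated molecules at B3LYP-D3(BJ)/def2-SVP in the gas phase that comes to 8.4 kcal/mol. The energy of the whole step goes beside it as a reaction energy in electronic energy between the separate, relaxed molecules of the two sides at B3LYP-D3(BJ)/def2-SVP in the gas phase that comes to -29.9 kcal/mol.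

What do we get with the same basis set and the dispersion term left out? Here the calculation has a barrier in electronic energy above the separated molecules at B3LYP/def2-SVP//B3LYP-D3(BJ)/def2-SVP in the gas phase that comes to 15.2 kcal/mol. For the step as a whole we note a reaction energy in electronic energy between the separate, relaxed molecules of the two sides at B3LYP/def2-SVP//B3LYP-D3(BJ)/def2-SVP in the gas phase that comes to -23.5 kcal/mol. On the term itself, at B3LYP-D3(BJ)/def2-SVP, in electronic energy, the D3(BJ) dispersion term lowers the barrier, counted from the separated molecules, by 6.9 kcal/mol.

And with the dispersion term kept and the other basis set? The single points yield a barrier in electronic energy above the separated molecules at B3LYP-D3(BJ)/6-31G(d)//B3LYP-D3(BJ)/def2-SVP in the gas phase that comes to 6.9 kcal/mol, and next to it stands a reaction energy in electronic energy between the separate, relaxed molecules of the two sides at B3LYP-D3(BJ)/6-31G(d)//B3LYP-D3(BJ)/def2-SVP in the gas phase that comes to -31.4 kcal/mol. As for the shift, set against B3LYP-D3(BJ)/def2-SVP, B3LYP-D3(BJ)/6-31G(d)//B3LYP-D3(BJ)/def2-SVP lowers the barrier, counted from the separated molecules, by 1.5 kcal/mol, both in electronic energy in the gas phase.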